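Question: how high is the barrier for the ring closure `CC(=O)[C:4]#[N+:5][O-:8].FC(F)(F)C(F)(F)[CH:1]=[CH2:2]>>CC(=O)[C:4]1=[N:5][O:8][CH2:2][C@@H:1]1C(F)(F)C(F)(F)F`, how long are the two forming bonds at its saddle point, and where on the path does that saddle point lie?

The forecaster could see the two drawn reactants, the drawn product and the list of bonds that change; it could see no energy, no distance and no bond order. The drawings say this much. Partner A is `CC(=O)[C:4]#[N+:5][O-:8]`, which bears C4, N5 and O8, and partner B is `[CH2:2]=[CH:1]C(F)(F)C(F)(F)F`, which bears C1 and C2. An acetyl group sits on C4, and a pentafluoroethyl group sits on C1, while C2 is a plain methylene end. C4-C1 forms and O8-C2 forms, and the product holds a ring of five atoms made of C4, N5, O8, C2 and C1.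

On the barrier, the forecaster reasoned that the acetyl group pulls electron density out of the three-atom unit and that the pentafluoroethyl group does the same to the alkene. It thought that two partners of this kind would give a weak orbital match, so the barrier should lie somewhat above that of an unsubstituted pair. Against this, the forecaster argued that a linear three-atom unit would need only a small bending before it can react. Its barrier was expected to be a compromise between these two thoughts.

On the lengths, the forecaster reasoned that the large fluorinated group on C1 would keep C4 at a distance. It thought that the open methylene end would be easier for the oxygen end to reach, so O8-C2 was expected to be the shorter of the two contacts. On the position, the forecaster judged that both contacts would still be long beside their final lengths, and the saddle point should therefore come early on a path toward a strongly stabilised ring.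

Now the calculation, beginning with geometry. The path has a single stage. At the saddle point, where the reacting atoms form a ring of five atoms, the carbon-carbon contact appears as a C4-C1 distance of 2.19 Å at the transition state, against a C4-C1 distance of 1.52 Å at the product end of the path. On this contact, the blind forecast of 2.30 Å for C4-C1 at the transition state is 0.11 Å longer than the calculated value and counts as a hit. The optimised structure has an O8-C2 distance of 2.39 Å, and the same contact ends as an O8-C2 distance of 1.45 Å at the product end of the path. The blind forecast of 2.20 Å for O8-C2 at the transition state is 0.19 Å shorter than the calculated value. The guess that O8-C2 would be the shorter of the two contacts at the saddle point does not hold.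

How far have the bonds come? A word on definitions is needed here: bond orders are Wiberg bond orders in the IAO basis and charges are IAO charges, at B3LYP-D3(BJ)/def2-SVP. By that count, C4-C1 has covered 28% of the way to its product bond order at the transition state, and O8-C2 has covered 23% of the way to its product bond order. For the pair, the two forming bonds have made 26% of their change in bond order on average. As to the place of the saddle point on the path, the blind forecast that the transition state would be early holds: the saddle point is early.

The energies remain, and their convention comes with them: energies are given in electronic energy at ωB97M-V/def2-TZVP//B3LYP-D3(BJ)/def2-SVP in the gas phase, unless something else is named, and a barrier is counted from the separated molecules. Splitting the climb into its parts, bending the three-atom unit takes 17.4 kcal/mol of electronic energy to distort partner A into its transition-state shape at B3LYP-D3(BJ)/def2-SVP in the gas phase. The alkene needs 3.6 kcal/mol of electronic energy to distort partner B into its transition-state shape at B3LYP-D3(BJ)/def2-SVP in the gas phase. Set against these two costs is an electronic interaction energy of -15.9 kcal/mol between the two distorted partners at the transition state at B3LYP-D3(BJ)/def2-SVP in the gas phase. On the orbital side, the gap from the HOMO of partner B to the LUMO of partner A at B3LYP-D3(BJ)/def2-SVP, 6.2 eV, is smaller than the gap from the HOMO of partner A to the LUMO of partner B at B3LYP-D3(BJ)/def2-SVP, 6.6 eV. The ring closure as a whole comes with a reaction energy in electronic energy between the separate, relaxed molecules of the two sides at ωB97M-V/def2-TZVP//B3LYP-D3(BJ)/def2-SVP in the gas phase that comes to -51.6 kcal/mol. The answer to the opening question of height is a barrier in electronic energy above the separated molecules at ωB97M-V/def2-TZVP//B3LYP-D3(BJ)/def2-SVP in the gas phase that comes to 10.0 kcal/mol. Concerning that height, the blind forecast of 15.0 kcal/mol for the barrier in electronic energy above the separated molecules at ωB97M-V/def2-TZVP//B3LYP-D3(BJ)/def2-SVP in the gas phase lies 5.0 kcal/mol over the calculated value.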